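`CC[N+:6](=[CH2:2])[O-:5].N#CC[CH:4]=[CH2:3]`

Let us start at the board with the ring of five atoms in which the bonds change: C2, C3, C4, O5 and N6, in an exo transition state for both members. We draw `[CH2:2]=[N+:6]([O-:5])CC` on one side and `[CH2:3]=[CH:4]CC#N` on the other. C2 is the methylene end on nitrogen, and O5 is the oxygen on that same nitrogen. C3 is the terminal alkene carbon, and C4 is the alkene carbon that carries the chain with the cyano group. Two bonds form, C2-C3 and O5-C4. C2-N6 drops to a single bond, and C3-C4 drops to a single bond. The ring of `CCN1CC[C@H](CC#N)O1` closes.

Now we change one thing, the group on N6. The ethyl member has an ethyl group there, and the (methoxycarbonyl)methyl member, `[CH2:2]=[N+:6]([O-:5])CC(=O)OC`, has that ester-bearing group in its place. The alkene stays as it was. N6 is a ring atom that forms no new bond, and it is bonded directly to C2 and O5, the two atoms on its side that do. The change therefore sits right next to both new bonds.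

What does this one group do to the barrier? Does it reach C2-C3 through C2? Does it reach O5-C4 through O5? We begin with the energies. What follows is electronic energy at ωB97M-V/def2-TZVP on geometries from B3LYP-D3(BJ)/def2-SVP in the gas phase wherever nothing else is named, with each barrier counted from the separated molecules. In the calculation, from the ethyl member to the (methoxycarbonyl)methyl member the barrier in electronic energy above the separated molecules at ωB97M-V/def2-TZVP//B3LYP-D3(BJ)/def2-SVP in the gas phase goes down by 1.6 kcal/mol, from 8.9 kcal/mol to 7.3 kcal/mol.

Let us put the two saddle points next to each other. Charges are IAO charges and bond orders are Wiberg bond orders in the IAO basis, at B3LYP-D3(BJ)/def2-SVP. We begin at C2 and its new bond to C3, then go to O5 and its new bond to C4, and then look at the charges on all four atoms. Set side by side, the two members are about the same in the C2-C3 distance, the O5-C4 distance, the charge on C2, the charge on O5, the charge on C3 and the charge on C4, all at the transition state.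

How far has each member travelled along its path at that point? The transition state is early in both members.

Where does the step end? We write the two products, `CCN1CC[C@H](CC#N)O1` and `COC(=O)CN1CC[C@H](CC#N)O1`, and compare them with their starting molecules. The reaction energy in electronic energy between the separate, relaxed molecules of the two sides at ωB97M-V/def2-TZVP//B3LYP-D3(BJ)/def2-SVP in the gas phase for the ethyl member, -36.4 kcal/mol, is higher than that for the (methoxycarbonyl)methyl member, -38.8 kcal/mol.

We close on the barriers from the level that supplied the geometries: the barrier in electronic energy above the separated molecules at B3LYP-D3(BJ)/def2-SVP in the gas phase for the (methoxycarbonyl)methyl member, 1.8 kcal/mol, is lower than that for the ethyl member, 4.0 kcal/mol.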